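The bonds to be made and broken are read off the labelled atoms of the reaction: `CO[c:4]1[cH:5][cH:3][cH:2]c(=O)[o:7]1.CO[C:8]#[CH:1]>>CO[C@@:4]12[CH:5]=[CH:3][C@@H:2](C(=O)[O:7]1)[CH:1]=[C:8]2OC`. The step drawn here, read from left to right, is a Diels-Alder reaction of a 2-pyrone with an alkyne. Two bonds are drawn as forming, C2-C1 and C4-C8, and none as breaking. The molecule `CO[c:4]1[cH:5][cH:3][cH:2]c(=O)[o:7]1` is a six-membered ring of five carbons and the oxygen O7, with its carbonyl carbon between O7 and C2. C4 is bonded to O7 and bears a methoxy group; C2 bears a hydrogen and is bonded to the carbonyl carbon. The molecule `[CH:1]#[C:8]OC` is an alkyne in which C8 bears a methoxy group and C1 a hydrogen. The C4-C8 bond joins the two methoxy-bearing carbons, and the C2-C1 bond joins the two hydrogen-bearing ones. In the product `CO[C:8]1=[CH:1][C@H:2]2[CH:3]=[CH:5][C@:4]1(OC)[O:7]C2=O`, C2-C3 and C5-C4 drop to single bonds, C3-C5 rises to a double bond, and the C1-C8 triple bond becomes a double bond. C4 and C2 are the bridgeheads of a bicycle with three two-atom bridges: C5 and C3, C8 and C1, and O7 with the carbonyl carbon. No structure was relaxed in a solvent model: each such model acts on the gas-phase geometries as they are; the zero of every barrier is the separated molecules; barriers are told in electronic energy, at B3LYP-D3(BJ)/def2-SVP. For this step the calculation gives a barrier of 19.4 kcal/mol in the gas phase and of 21.2 kcal/mol in a conductor-like polarizable continuum model of acetonitrile: the change of medium shifts the barrier by +1.8 kcal/mol. With 389 steps of this class counted, the shift of the barrier has +1.3 kcal/mol as its median and +0.4 kcal/mol to +2.2 kcal/mol as the span of eight in ten; this step, itself counted, lies within that span. For a further step that belongs to this class, the estimate of the barrier in the conductor-like model of acetonitrile is the value in the gas phase plus 1.3 kcal/mol, in most cases within 0.9 kcal/mol (so far does the span reach from its median); the margin is as wide as the shift scatters in the class and says nothing of a model's accuracy; the margin of this class is larger than half of its median shift (0.9 kcal/mol against 1.3 kcal/mol): in eight of ten counted steps the barrier shifts the same way, by +0.4 kcal/mol at one end and +2.2 kcal/mol at the other. Worked through for this step, 19.4 kcal/mol plus 1.3 kcal/mol equals 20.7 kcal/mol, and the calculation in the conductor-like model of acetonitrile has 21.2 kcal/mol, and that leaves 0.5 kcal/mol, inside the margin; with nothing added the gap would be 1.8 kcal/mol.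

How often such an estimate holds was counted on some computed cases of the class; for further cases it may hold less often.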